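Bonds to track in `COC(=O)c1cccc(-[n:6]2[n:5][c:9](C)[o:1][c:7]2=O)c1>>COC(=O)c1cccc([N-:6][N+:5]#[C:9]C)c1.O=[C:7]=[O:1]`: C9-O1 and N6-C7 have to break, while C9-N5, C7-O1 and N5-N6 stay as links and change order. The step drawn here, read from left to right, is a loss of carbon dioxide from a 1,3,4-oxadiazol-2(3H)-one to a nitrile imine.

The reactant is one molecule: a five-membered ring of O1, C7, N6, N5 and C9, attached to a benzene ring through N6. Going round the ring, N6 is bonded to N5 and C7, N5 to C9, C9 to O1, and O1 to C7. C7 is the carbonyl carbon of the ring: beyond O1 and N6 it carries an unlabelled oxygen through a double bond. C9 carries a methyl group. N5 has its two ring neighbours and no substituent. N6 is the ring nitrogen that bears the benzene ring, and that benzene ring also bears a methyl ester, meta to N6. The atoms of the ester have no labels, and none of its bonds is among the changes.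

Cutting C9-O1 and N6-C7 opens the ring at two places, so one molecule becomes two. C7 goes off with O1 and the unlabelled oxygen as carbon dioxide, where C7 has a double bond to each oxygen. The other product keeps the benzene ring and the ester, and what is new in it is an open chain of N6, N5 and C9 ending in the methyl group: C9-N5 is drawn as a triple bond, N5 bears a positive formal charge, and N6 bears a negative one and stays attached to the benzene ring. The two formal charges cancel, leaving that molecule neutral overall. No hydrogen changes its place.

Counted from the reactant at its lowest located minimum; in this class one molecule passes through the saddle point; all at B3LYP-D3(BJ)/def2-SVP, geometries and harmonic frequencies too, as an ideal gas at 298.15 K and 1 atm. A Gibbs free energy of activation adds to the electronic barrier the changes in zero-point energy, thermal enthalpy and, times minus the temperature, entropy. This reaction's barrier: 53.4 kcal/mol in electronic energy, 47.9 kcal/mol in free energy; the correction is -5.5 kcal/mol. By itself the entropy term is -2.8 kcal/mol: on one molecule's way to the saddle point, translation and nearly all rotation stay as they were. Over 83 counted reactions of the class: a median of -5.0 kcal/mol, -5.7 kcal/mol to -4.2 kcal/mol for four in five; here it lies inside that range. A margin of 0.8 kcal/mol around the electronic barrier less 5.0 kcal/mol took in at least four in five of these reactions: keep it for a further reaction. Here: 48.4 kcal/mol with the median correction, 47.9 kcal/mol by the calculation: 0.5 kcal/mol apart, inside the margin.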